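In `C/[CH:1]=[CH:7]/[CH:4]=[CH:2]/Cl.C[CH:3]=[O:8]>>C[C@@H:1]1[CH:7]=[CH:4][C@H:2](Cl)[C@H:3](C)[O:8]1`, the bonds to be made are C2-C3 and C1-O8, and no bond breaks outright. The step drawn here, read from left to right, is a hetero-Diels-Alder reaction of a diene with a heterodienophile. The diene `C/[CH:1]=[CH:7]/[CH:4]=[CH:2]/Cl` is an open chain of four carbons in the sequence C1, C7, C4, C2, with double bonds drawn between C1 and C7 and between C4 and C2, each with trans geometry, and a single bond drawn between C7 and C4. At one end of the chain, C1 bears a methyl group and one hydrogen; at the other end, C2 bears a chlorine atom and one hydrogen. The heterodienophile `C[CH:3]=[O:8]` is acetaldehyde, whose carbonyl carbon C3 bears a methyl group and one hydrogen and is doubly bonded to O8. The carbon end of this carbonyl group, C3, joins C2, and its oxygen end, O8, joins C1. Three drawn double bonds change with this: C7-C1 drops to a single bond, C2-C4 drops to a single bond and C3-O8 drops to a single bond. Between the two inner carbons of the diene, C4-C7 rises to a double bond. The transition state of this step is endo, and at this saddle point the reacting atoms form a ring of six atoms. The product `C[C@@H:1]1[CH:7]=[CH:4][C@H:2](Cl)[C@H:3](C)[O:8]1` is a six-membered ring that contains O8 and the new double bond C4-C7; C1 now bears the methyl group and O8, C2 the chlorine atom and C3 the second methyl group, and each of these three carbons is a stereocentre with the configuration drawn. Both barriers are electronic energies in the gas phase, counted from the separated molecules, on geometries from B3LYP-D3(BJ)/def2-SVP. Between M06-2X/def2-TZVP and ωB97M-V/def2-TZVP this step's barrier moves by -0.2 kcal/mol: from 23.5 kcal/mol to 23.3 kcal/mol. Its class, 638 steps computed alike, has a median of -0.2 kcal/mol for that change, with eight of ten from -1.2 kcal/mol to +0.8 kcal/mol: this step lies inside that span. The class's median move, -0.2 kcal/mol, is small: what counts on a next step of this class computed alike is the allowance: the barrier at M06-2X/def2-TZVP with the median added came within 1.0 kcal/mol of the barrier at ωB97M-V/def2-TZVP in eight of ten or more of these steps. For this step too the sum came within the allowance: 23.3 kcal/mol, 0.0 kcal/mol from its barrier at ωB97M-V/def2-TZVP.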